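On the board we have `CO[c:9]1[cH:8][cH:3]o[cH:6]1.CC(=O)OC[CH:2]=[O:7]>>CO[C:9]1=[CH:8][C@H:3]2O[C@@H:6]1[O:7][C@H:2]2COC(C)=O`. On the ring of five atoms, C9 carries the methoxy group, and C9 stands next to C6 and C8. C3 and C6 each sit on the ring oxygen, and each carries a hydrogen. On the other molecule, C2 is the aldehyde carbon: it holds O7 by a double bond, and it carries the acetoxymethyl group.

We compare the two sides. C3-C2 forms and C6-O7 forms. C2-O7 drops to a single bond, C3-C8 drops to a single bond, C9-C6 drops to a single bond, and C8-C9 rises to a double bond. The ring oxygen ends up as a bridge between C3 and C6.

As drawn, from left to right, this step is a hetero-Diels-Alder reaction of a diene with a heterodienophile.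

We optimise the saddle point and the minima on both sides at B3LYP-D3(BJ)/def2-SVP, and every other level we write up here is a single point on those structures. At the saddle point the reacting atoms form a ring of six atoms, and the transition state is endo.

How high is this saddle point at each level? And how far apart do the levels stand? We fix our convention now: unless something else is named, barriers are counted from the separated molecules and given in electronic energy, in the gas phase, at B3LYP-D3(BJ)/def2-SVP.

The level of the optimisation gives a 17.5 kcal/mol barrier above the separated molecules, in electronic energy at B3LYP-D3(BJ)/def2-SVP in the gas phase. For the name with the same basis set and the dispersion term struck out, we write a 24.8 kcal/mol barrier above the separated molecules, in electronic energy at B3LYP/def2-SVP//B3LYP-D3(BJ)/def2-SVP in the gas phase. The name with the next basis set brings a 21.0 kcal/mol barrier above the separated molecules, in electronic energy at B3LYP-D3(BJ)/def2-TZVP//B3LYP-D3(BJ)/def2-SVP in the gas phase. A further functional on that basis set brings a 22.3 kcal/mol barrier above the separated molecules, in electronic energy at ωB97X-D/def2-TZVP//B3LYP-D3(BJ)/def2-SVP in the gas phase.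

Now the energy between the two sides, in the same order of names. The level of the optimisation has a reaction energy that comes to -2.5 kcal/mol between the separate, relaxed molecules of the two sides, in electronic energy at B3LYP-D3(BJ)/def2-SVP in the gas phase. Next on the board we write a reaction energy that comes to 4.5 kcal/mol between the separate, relaxed molecules of the two sides, in electronic energy at B3LYP/def2-SVP//B3LYP-D3(BJ)/def2-SVP in the gas phase. The next basis set brings a reaction energy that comes to 2.0 kcal/mol between the separate, relaxed molecules of the two sides, in electronic energy at B3LYP-D3(BJ)/def2-TZVP//B3LYP-D3(BJ)/def2-SVP in the gas phase. The further functional brings a reaction energy that comes to -2.9 kcal/mol between the separate, relaxed molecules of the two sides, in electronic energy at ωB97X-D/def2-TZVP//B3LYP-D3(BJ)/def2-SVP in the gas phase.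

How far does each barrier stand from the one at the level of the optimisation? We start with the dispersion term: at B3LYP-D3(BJ)/def2-SVP, in electronic energy, the D3(BJ) dispersion term lowers the barrier, counted from the separated molecules, by 7.3 kcal/mol. For the next basis set, with B3LYP-D3(BJ)/def2-SVP as the reference, B3LYP-D3(BJ)/def2-TZVP//B3LYP-D3(BJ)/def2-SVP gives a barrier, counted from the separated molecules, that is 3.5 kcal/mol higher, in electronic energy in the gas phase. For the further functional, with B3LYP-D3(BJ)/def2-SVP as the reference, ωB97X-D/def2-TZVP//B3LYP-D3(BJ)/def2-SVP gives a barrier, counted from the separated molecules, that is 4.8 kcal/mol higher, in electronic energy in the gas phase.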